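The forecaster could see the drawn structures, the bonds that change, the level and the medium, and it could see no number of the calculation. Drawn, the step is `CC(C)OC[C:1][O:8]C.C[SiH3:4]>>CC(C)OC[C@H:1]([O:8]C)[SiH2:4]C`. As drawn, from left to right, this step is an insertion of a singlet carbene into the Si-H bond of a hydrosilane. Partner A is `C[O:8][C:1]COC(C)C`, which bears C1 and O8, and partner B is `C[SiH3:4]`, which bears Si4 and H4. As drawn, C1 in partner A has two neighbours: O8 of a methoxy group and the carbon of an alkoxymethyl chain. C1-Si4 and C1-H4 are new bonds, and Si4-H4 breaks. Two things have to be known: how high the barrier stands, and where the saddle point sits on the path.

The forecaster reasoned that the lone pair on O8 would feed the empty p orbital at C1. It expected that donation to make the carbene less electrophilic and to raise the barrier. It reasoned that one alkoxy group would still leave a reactive carbene, and that the weak Si4-H4 bond would be open to attack. The forecaster expected a real barrier above the separated molecules. It reasoned that a strongly exothermic insertion should have an early transition state. It expected Si4-H4 to be stretched a little from its normal length, and it expected C1-Si4 to be still long.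

Now the height of the barrier, and with it the terms in which every energy here is stated. The level is ωB97M-V/def2-TZVP//B3LYP-D3(BJ)/def2-SVP in the gas phase and the energies are given in enthalpy, unless something else is named; a barrier is counted from the separated molecules. The calculation gives a 1.5 kcal/mol barrier in enthalpy above the complex of the two partners at ωB97M-V/def2-TZVP//B3LYP-D3(BJ)/def2-SVP in the gas phase. The same saddle point carries a -1.2 kcal/mol barrier in enthalpy above the separated molecules at ωB97M-V/def2-TZVP//B3LYP-D3(BJ)/def2-SVP in the gas phase. The blind forecast of 9.0 kcal/mol for the barrier in enthalpy above the separated molecules at ωB97M-V/def2-TZVP//B3LYP-D3(BJ)/def2-SVP in the gas phase came out 10.2 kcal/mol too high. The separated molecules first bind to a complex that lies 2.7 kcal/mol below them; the saddle point lies above that complex and below the separated molecules: hence the minus sign.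

What does the whole step come to? The two sides stand apart by a reaction energy in enthalpy between the separate, relaxed molecules of the two sides at ωB97M-V/def2-TZVP//B3LYP-D3(BJ)/def2-SVP in the gas phase that comes to -69.1 kcal/mol.

What does it cost to bring the partners into the shape of the saddle point? The electronic distortion energy of partner A at B3LYP-D3(BJ)/def2-SVP in the gas phase, 1.6 kcal/mol, is smaller than that of partner B, 4.9 kcal/mol. Against that cost stands an electronic interaction energy of -9.9 kcal/mol between the two distorted partners at the transition state at B3LYP-D3(BJ)/def2-SVP in the gas phase.

The geometry comes next, beginning with the new bond to silicon. The path ends with a C1-Si4 distance of 1.91 Å at the product end of the path, and the saddle point has a C1-Si4 distance of 2.42 Å at the transition state. The forecast of 2.35 Å for C1-Si4 came out 0.07 Å too short, which counts as a hit.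

Then the bond that has to break. The path starts with an Si4-H4 distance of 1.49 Å at the reactant end of the path, and the saddle point has an Si4-H4 distance of 1.52 Å at the transition state. The forecast of 1.62 Å for Si4-H4 came out 0.10 Å too long, which counts as a hit.

The third distance belongs to the new bond to hydrogen: the saddle point has a C1-H4 distance of 2.14 Å, and the path ends with a C1-H4 distance of 1.11 Å at the product end of the path.

Distances alone leave the question of position open, so the electrons have to be consulted. The charges are IAO charges and the bond orders are of Wiberg's kind, in the IAO basis, at B3LYP-D3(BJ)/def2-SVP. The optimised structure has a bond order of 0.27 for C1-Si4 at the transition state, a bond order of 0.10 for C1-H4 and a bond order of 0.82 for Si4-H4. Beside them stands a bond order of 1.45 for O8-C1.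

Does charge pass between the partners? Partner A has given up 0.07 e of charge at the transition state, and partner B has taken up 0.07 e of charge at the transition state. The carbon at the reacting centre has -0.02 e on C1 at the reactant end of the path, and the saddle point has 0.03 e on C1 at the transition state.

How far has each bond come on its way? C1-Si4 has covered 31% of the way to its product bond order; C1-H4 has covered 11% of the way to its product bond order; Si4-H4 has covered 13% of the way to its product bond order. The three forming and breaking bonds have made 18% of their change in bond order on average. The blind forecast that the transition state would be early holds: the transition state is early.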